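Let us begin with what the forecaster had in front of it: the drawn structures, the bond that forms, the level and the medium. It had no energy and no distance from the calculation. We put the same drawing on the board: `CC(=O)Oc1cnc[c:7]([N:9]=[N+:1]=[N-:4])[n:2]1>>CC(=O)Oc1cnc[c:7]2[n:9][n:1][n:4][n:2]12`. The step drawn here, read from left to right, is an azide-tetrazole ring closure.

Let us read the drawing together. The six-membered ring carries two nitrogens, and N2 is one of them, bonded directly to C7. C7 bears the azide chain through N9, and the chain runs on through N1 to the terminal N4. The acetoxy group stands on the other ring carbon next to N2. N2-N4 is the one bond drawn as new, and it closes a five-membered ring of C7, N9, N1, N4 and N2, fused to the six-membered ring. Nothing is drawn as breaking.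

The forecaster pictured the lone pair of N2 attacking N4, with the azide bending toward it. The forecaster reasoned that the second ring nitrogen would make N2 a weak nucleophile, and that this would raise the barrier. The forecaster thought that the acetoxy group should dampen that lone pair further, though its oxygen might feed some density back into the ring. The forecaster assumed that the ring attached to N9 should help with the redistribution of charge. The forecaster judged that the closed form should be only modestly more stable than the azide form, and that the transition state should therefore be neither very early nor very late. The forecaster concluded on one figure for the barrier and one for the N2-N4 distance, and it expected a central transition state.

Now we go to the calculation, and we start with the shape of the path. The path has a single stage. For the energies we fix our convention once: the level is ωB97M-V/def2-TZVP//B3LYP-D3(BJ)/def2-SVP in the gas phase, the energies are given in electronic energy and a barrier is counted from the minimum at the reactant end of the path, unless something else is named. How high is the climb to the transition state? The calculation gives a barrier that comes to 22.8 kcal/mol above the minimum at the reactant end of the path, in electronic energy at ωB97M-V/def2-TZVP//B3LYP-D3(BJ)/def2-SVP in the gas phase. The blind forecast of 24.0 kcal/mol for the barrier in electronic energy above the minimum at the reactant end of the path at ωB97M-V/def2-TZVP//B3LYP-D3(BJ)/def2-SVP in the gas phase turned out 1.2 kcal/mol too high, which counts as a hit. Next on the board goes a 2.7 kcal/mol reaction energy between the minima at the two ends of the path, in electronic energy at ωB97M-V/def2-TZVP//B3LYP-D3(BJ)/def2-SVP in the gas phase. At this level the closed form lies above the azide form, so the forecaster's guess that it would be modestly more stable does not hold.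

Before we look at the electrons, we settle our terms: by bond order is meant the Wiberg bond order in the IAO basis, by charge the IAO charge, at B3LYP-D3(BJ)/def2-SVP. How close have the two nitrogens come at the saddle point? The optimised structure has an N2-N4 distance of 1.90 Å at the transition state. The forecast of 2.05 Å for N2-N4 turned out 0.15 Å too long, which counts as a hit. At the other end of the path we write down an N2-N4 distance of 1.35 Å at the product end of the path.

Now we take the two atoms that meet, each beside itself. For N2 we note a charge of -0.30 e on N2 at the reactant end of the path and a charge of -0.16 e on N2 at the transition state. For N4 we note a charge of -0.12 e on N4 at the reactant end of the path and a charge of -0.06 e on N4 at the transition state.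

Then come the bonds of the chain at the saddle point. The computed structure carries a bond order of 0.51 for N2-N4, a bond order of 1.22 for C7-N9 and a bond order of 2.05 for N1-N4. N2-N4 has covered 42% of the way to its product bond order. Where on the path, then, does this saddle point stand? The blind forecast that the transition state would be central holds: this is a central transition state.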